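`Fc1c(F)c(F)c([C@@H:5]([F:6])[CH2:1][SiH3:8])c(F)c1F>>Fc1c(F)c(F)c([CH:5]=[CH2:1])c(F)c1F.[F:6][SiH3:8]`

`c1ccc([C@H:5]([F:6])[CH2:1][SiH3:8])nc1>>[F:6][SiH3:8].c1ccc([CH:5]=[CH2:1])nc1`

The two reactions shown share their class: either one, taken from left to right as drawn, is a four-centre beta-elimination of a 2-substituted ethylsilane.

The single change between the two structures is the ring on C5: a pentafluorophenyl group in the pentafluorophenyl member, a 2-pyridyl group in the 2-pyridyl member. The left-hand side of each reaction is one molecule, a two-carbon chain in which C5 bears the ring and F6, and C1 bears the silyl group through Si8. The right-hand side is two molecules: an alkene, with C5 doubly bonded to C1 and the ring on C5, and fluorosilane, in which F6 is bonded to Si8. In both reactions Si8-F6 forms, a bond that the left-hand side lacks. Si8-C1 and C5-F6 break, two bonds that the right-hand side lacks. C1-C5 rises to a double bond. The changed ring sits directly on C5 on both sides: on the left-hand side on the carbon that bears F6, on the right-hand side on one end of the double bond. In the 2-pyridyl member the ring nitrogen stands next to the ring carbon bonded to C5; in the pentafluorophenyl member a fluorine stands on each of the five other ring carbons. On the left-hand side, F6 and C1 are each bonded to C5, and Si8, bonded to C1, stands two bonds from C5.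

The structures of reactants and products were optimised once, in the gas phase, and both media use them; lower means further towards the negative; at 1.0 kcal/mol or less apart, two reaction energies are too close to call; for both members the reaction energy is taken between the separate, relaxed molecules of the two sides, right-hand side less left-hand side; only the medium changes; the reaction energies stay electronic and at B3LYP-D3(BJ)/def2-SVP.

In the gas phase, -10.6 kcal/mol is computed as the reaction energy of the pentafluorophenyl member, -7.3 kcal/mol as that of the 2-pyridyl member; the difference comes to 3.3 kcal/mol, and the lower value belongs to the pentafluorophenyl member.

The pentafluorophenyl member's reaction energy in a conductor-like polarizable continuum model of acetonitrile amounts to -10.4 kcal/mol, the 2-pyridyl member's to -8.9 kcal/mol, so that the pentafluorophenyl member lies 1.5 kcal/mol lower.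

The difference, the 2-pyridyl member's reaction energy less the pentafluorophenyl member's, is itself a reaction energy: that of a formal exchange, the 2-pyridyl member's reaction run forwards and the pentafluorophenyl member's run backwards.

Putting the conductor-like model of acetonitrile in place of the gas phase shifts the pentafluorophenyl member's reaction energy by +0.2 kcal/mol and the 2-pyridyl member's by -1.6 kcal/mol: the difference goes from +3.3 kcal/mol to +1.5 kcal/mol, a change of 1.8 kcal/mol.

In this class, where 104 pairs of 88 reactions are counted, a pair's difference changes by a median of 0.3 kcal/mol, against 0.4 kcal/mol for a reaction energy alone, both as sizes; in eight pairs out of ten the change is 0.8 kcal/mol or less; for the 73 pairs that can be ranked in the gas phase, the ranking in the conductor-like model of acetonitrile is the same in 71, reversed in none and too close to call in 2; that count includes this pair.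

In the case of one more pair from this class, take the difference in the conductor-like model of acetonitrile to be its value in the gas phase: within 0.8 kcal/mol of that value eight times out of ten; the lower member stays the lower in 71 of 73 pairs that can be ranked; the 0.3 kcal/mol of a difference compares with 0.4 kcal/mol for a reaction energy on its own: larger, though not double; the accuracy of the continuum model is not what these counts test.

Carried over unchanged, this pair's difference would be off by 1.8 kcal/mol, outside the 0.8 kcal/mol allowed; in the gas phase as in the conductor-like model of acetonitrile, the lower reaction energy belongs to the pentafluorophenyl member.

How often such an estimate holds was counted on some computed cases of the class; for further cases it may hold less often.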